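Student: How high is the barrier of this step, `C/[CH:3]=[CH:6]\[CH2:4][O:7]/[CH:9]=[CH:2]/c1cccc(C(F)(F)F)c1>>C[C@H:3]([CH:6]=[CH2:4])[C@H:2](c1cccc(C(F)(F)F)c1)[CH:9]=[O:7]`, and how far does that number depend on the level of theory?

Tutor: Start with the reactant as drawn, `C/[CH:3]=[CH:6]\[CH2:4][O:7]/[CH:9]=[CH:2]/c1cccc(C(F)(F)F)c1`. C3 carries a methyl group and is doubly bonded to C6. C6 is bonded to the methylene carbon C4, and C4 to the ether oxygen O7. On the other side of O7 stands C9, doubly bonded to C2, and C2 carries the aryl ring with its trifluoromethyl group in the meta position. Now look at the product, `C[C@H:3]([CH:6]=[CH2:4])[C@H:2](c1cccc(C(F)(F)F)c1)[CH:9]=[O:7]`. C2 bears the aryl ring and the aldehyde carbon C9, while C3 bears the methyl group and a vinyl group. The new bond C2-C3 forms and O7-C4 breaks. C9-O7 and C4-C6 each rise to a double bond, while C2-C9 and C6-C3 each drop to a single bond.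

As drawn, from left to right, this step is a Claisen-type [3,3]-sigmatropic rearrangement of an allyl vinyl or allyl aryl ether, sulfide or amine.

The saddle point and the minima on both sides were optimised at B3LYP-D3(BJ)/def2-SVP in the gas phase, and every other level here is a single point on those geometries. At the saddle point the reacting atoms form a ring of six atoms, in a boat shape. How high does that saddle point stand above the reactant? What is the energy of the whole step? And by how much do these numbers differ from one level to the next?

Energies are given in electronic energy at B3LYP-D3(BJ)/def2-SVP in the gas phase, unless something else is named, and a barrier is counted from the reactant at its lowest located minimum. The calculation finds a barrier of 29.6 kcal/mol in electronic energy above the reactant at its lowest located minimum at B3LYP-D3(BJ)/def2-SVP in the gas phase. For the whole step it has a -11.1 kcal/mol reaction energy in electronic energy between the separate, relaxed molecules of the two sides at B3LYP-D3(BJ)/def2-SVP in the gas phase.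

Now keep the basis set and turn to B3LYP/def2-SVP. Single points there yield a barrier of 33.3 kcal/mol in electronic energy above the reactant at its lowest located minimum at B3LYP/def2-SVP//B3LYP-D3(BJ)/def2-SVP in the gas phase. In electronic energy in the gas phase, the change from B3LYP-D3(BJ)/def2-SVP to B3LYP/def2-SVP//B3LYP-D3(BJ)/def2-SVP raises the barrier, counted from the reactant at its lowest located minimum, by 3.6 kcal/mol. For the whole step, these single points yield a -7.5 kcal/mol reaction energy in electronic energy between the separate, relaxed molecules of the two sides at B3LYP/def2-SVP//B3LYP-D3(BJ)/def2-SVP in the gas phase.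

One level remains, and the name of its basis set differs too. Its single points carry a barrier of 36.1 kcal/mol in electronic energy above the reactant at its lowest located minimum at ωB97M-V/def2-TZVP//B3LYP-D3(BJ)/def2-SVP in the gas phase. In electronic energy in the gas phase, the change from B3LYP-D3(BJ)/def2-SVP to ωB97M-V/def2-TZVP//B3LYP-D3(BJ)/def2-SVP raises the barrier, counted from the reactant at its lowest located minimum, by 6.5 kcal/mol. The step as a whole comes to a -14.5 kcal/mol reaction energy in electronic energy between the separate, relaxed molecules of the two sides at ωB97M-V/def2-TZVP//B3LYP-D3(BJ)/def2-SVP in the gas phase.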